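To get from left to right in `CC(=O)[C:7]#[N+:5][S-:4].C/[CH:8]=[N:3]/c1ccccc1>>CC(=O)[C:7]1=[N:5][S:4][N:3](c2ccccc2)[C@@H:8]1C`, two new bonds have to be made, C7-C8 and S4-N3. Nothing on the drawing has to be cut outright. C7-N5 is drawn triple on the left and double on the right, and C8-N3 drops to a single bond.

Read the left partner along its chain: C7 carries the acetyl group and is joined to N5, which bears the formal plus charge, and N5 holds S4, which bears the formal minus charge. In the right partner, C8 carries a methyl group and a hydrogen, and N3 carries the phenyl ring. So C7 has to find C8 and S4 has to find N3: the two ends of the chain go onto the two atoms of the imine double bond. The acetyl group stays on C7 and the phenyl ring on N3. C8 comes out as a stereocentre. The drawn product holds a five-membered ring of one sulfur, two nitrogens and two carbons. Every atom of that ring comes from the chain or the imine double bond: C7, N5 and S4 from the left partner, C8 and N3 from the right.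

As drawn, from left to right, this step is a 1,3-dipolar cycloaddition of a nitrile sulfide to an imine. This way round is one of two ways in which these two partners could add; calculation alone does not settle which way such partners take in an experiment.

I want two things from the calculation: how high the pass is, and how the two new bonds share the work. Throughout, energies are given in electronic energy at B3LYP-D3(BJ)/def2-SVP in the gas phase and a barrier is counted from the complex of the two partners, unless something else is named, and the charges are IAO charges and the bond orders are of Wiberg's kind, in the IAO basis.

How high is the pass? The calculation gives a barrier that comes to 15.4 kcal/mol above the complex of the two partners, in electronic energy at B3LYP-D3(BJ)/def2-SVP in the gas phase. Beside it stands a barrier that comes to 21.3 kcal/mol above the complex of the two partners, in electronic energy at ωB97M-V/def2-TZVP//B3LYP-D3(BJ)/def2-SVP in the gas phase.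

Where does the transition state lie on the way? 26% of the stretch of the path in which the bonds change lies before the transition state. Judged by how far the bond changes have come at the transition state, 29% on average (under 40% early, over 60% late), the transition state is early; the per cent of the stretch says where it lies on the way, which is another measure.

Now put a ruler on C7-C8 and S4-N3: once 25% of the stretch of the path in which the bonds change lies behind, the electronic energy at B3LYP-D3(BJ)/def2-SVP in the gas phase has come to 15.4 kcal/mol above the complex of the two partners; C7-C8 measures 2.04 Å (bond order 0.35), S4-N3 measures 2.92 Å (0.17).

Which of the two new bonds has come further at the transition state? C7-C8 is further along than S4-N3 at the transition state.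

Do the two change together or one after the other? Along the path S4-N3 lags behind C7-C8. Bond by bond, C7-C8 reaches half of its change at 30% of the stretch of the path in which the bonds change, and S4-N3 reaches half of its change at 59% of that stretch.

Then S4-N3 is the bond to look at, beside C7-C8: once 98% of the stretch of the path in which the bonds change lies behind, the electronic energy at B3LYP-D3(BJ)/def2-SVP in the gas phase has come to 14.2 kcal/mol below the complex of the two partners; C7-C8 measures 1.52 Å (bond order 0.96), S4-N3 measures 1.99 Å (0.81).

The point at 98% of that stretch is not the path's end: its energy stands 6.5 kcal/mol above the minimum at the product end of the path. The computed step carries a -20.7 kcal/mol reaction energy between the minima at the two ends of the path, in electronic energy at B3LYP-D3(BJ)/def2-SVP in the gas phase. On the same geometries the more reliable ωB97M-V/def2-TZVP gives this step a reaction energy of -32.6 kcal/mol.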